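How far does a computed barrier shift from level to level for the step below, and where do I start?

Start with the bonds in `C[Si:3](C)(C)[C@@H:1]1[CH:8]=[CH:5][C:6](C2CC2)=[CH:2]1>>C[Si:3](C)(C)[C@H:8]1[CH:1]=[CH:2][C:6](C2CC2)=[CH:5]1`: Si3-C8 forms and Si3-C1 breaks. Silicon, with its three methyl groups, is bonded to C1 on the left and to C8 on the right, and C1 and C8 are neighbours in a five-membered ring. The double bonds of the ring have to answer to that. C1-C2 rises to a double bond and C5-C6 rises to a double bond, while C8-C5 drops to a single bond and C6-C2 drops to a single bond. The cyclopropyl group stands on C6 on both sides. As drawn, from left to right, this step is a [1,5]-sigmatropic shift of a silyl group around a cyclopentadiene ring.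

Three things stay open once the drawing is read. How high is the saddle point of this step above the reactant? How far does that height shift when the level changes? What energy lies between the two sides?

The saddle point and the minima on both sides were optimised at B3LYP-D3(BJ)/def2-SVP, the geometry's own level. Each of the other two levels in this answer is a single point on those same structures. For all that comes, the level is B3LYP-D3(BJ)/def2-SVP in the gas phase and the energies are given in electronic energy, unless something else is named; a barrier is counted from the reactant at its lowest located minimum.

You asked about the shift, so take it ahead of the heights. For the first of the two single-point levels, going from B3LYP-D3(BJ)/def2-SVP to ωB97X-D/6-311+G(d,p)//B3LYP-D3(BJ)/def2-SVP, in electronic energy in the gas phase, moves the barrier, counted from the reactant at its lowest located minimum, by 0.7 kcal/mol, which counts as about the same. For the second, going from B3LYP-D3(BJ)/def2-SVP to ωB97X-D/def2-TZVP//B3LYP-D3(BJ)/def2-SVP, in electronic energy in the gas phase, moves the barrier, counted from the reactant at its lowest located minimum, by 0.1 kcal/mol, which counts as about the same. As for the heights themselves, the barrier in electronic energy above the reactant at its lowest located minimum in the gas phase, always with the saddle point and the minima on both sides as optimised at B3LYP-D3(BJ)/def2-SVP, comes to 15.2 kcal/mol at B3LYP-D3(BJ)/def2-SVP, 15.9 kcal/mol at ωB97X-D/6-311+G(d,p) and 15.3 kcal/mol at ωB97X-D/def2-TZVP.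

Now the two sides of the step. Read without labels, their drawings differ in the stereo mark at the ring carbon that carries silicon, and in nothing else. What energy separates them? The calculation finds a -0.5 kcal/mol reaction energy in electronic energy between the separate, relaxed molecules of the two sides at B3LYP-D3(BJ)/def2-SVP in the gas phase. Next comes a -0.4 kcal/mol reaction energy in electronic energy between the separate, relaxed molecules of the two sides at ωB97X-D/6-311+G(d,p)//B3LYP-D3(BJ)/def2-SVP in the gas phase. The third entry is a -0.5 kcal/mol reaction energy in electronic energy between the separate, relaxed molecules of the two sides at ωB97X-D/def2-TZVP//B3LYP-D3(BJ)/def2-SVP in the gas phase.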